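I start with what the forecaster could see. It had the drawn ring `CO[C:5]1=[CH:3][CH2:8][O:6][S@:4](=O)[CH2:9]1`, the two fragments `C=CC(=C)OC` and `O=S=O`, and the list of bonds that change. It had no energy, no distance, no bond order. I put myself in the same place.

I read the ring as drawn. It has six atoms: C5, C3, C8, O6, S4 and C9. A methoxy group sits on C5. A double bond joins C5 and C3. C9-S4 breaks. C8-O6 breaks. C9-C5 rises to a double bond. C3-C8 rises to a double bond. C5-C3 drops to a single bond. S4-O6 rises to a double bond. Sulfur leaves with both of its oxygens. The whole event reads `CO[C:5]1=[CH:3][CH2:8][O:6][S@:4](=O)[CH2:9]1>>CO[C:5]([CH:3]=[CH2:8])=[CH2:9].O=[S:4]=[O:6]`.

Now the forecast. The forecaster reasoned that the ring is a weakly bound adduct, since the bond from sulfur to carbon should be long and polarizable. It reasoned that the methoxy group would feed the forming diene and so would help the cleavage at C9. The forecaster thought the bond from carbon to oxygen would stay tighter, because it should be the shorter and stronger of the two. It expected the stretch at C9-S4 to be much greater than the stretch at C8-O6. The forecaster judged that a weakly bound adduct should give a moderate barrier. It expected a saddle point midway between ring and fragments.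

I go to the geometry. The reacting atoms form a ring of six atoms at the saddle point, and the shape is endo. I take the sulfur side. The path starts from a C9-S4 distance of 1.88 Å at the reactant end of the path, and the optimised saddle point has a C9-S4 distance of 2.12 Å at the transition state. The forecast of 2.55 Å for C9-S4 came out 0.43 Å too long. I move to the oxygen side. Here the starting value is a C8-O6 distance of 1.46 Å at the reactant end of the path, and the stretch arrives at a C8-O6 distance of 1.96 Å at the transition state. For this second length, the forecast of 2.05 Å for C8-O6 came out 0.09 Å too long, which counts as a hit. The guess that C9-S4 would stretch much more than C8-O6 does not hold: C8-O6 stretches more.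

Lengths alone do not tell me how much bond remains. I need bond orders, and a convention for them: charges are IAO charges and bond orders are Wiberg bond orders in the IAO basis, at B3LYP-D3(BJ)/def2-SVP. The calculation finds C9-S4 with a bond order of 0.52 at the transition state and C8-O6 with a bond order of 0.41. I want the progress of each. C9-S4 has made 40% of its change in bond order. C8-O6 has made 56% of its change in bond order. I commit to the mean as my measure: the two breaking bonds have made 48% of their change in bond order on average. On where the saddle point sits, the blind forecast that the transition state would be central holds: the transition state is central.

How high is it? I fix the convention before any value: energies are given in electronic energy at ωB97M-V/def2-TZVP//B3LYP-D3(BJ)/def2-SVP in the gas phase, unless something else is named, and a barrier is counted from the reactant at its lowest located minimum. Computed this way, the ring opening faces a barrier of 21.4 kcal/mol in electronic energy above the reactant at its lowest located minimum at ωB97M-V/def2-TZVP//B3LYP-D3(BJ)/def2-SVP in the gas phase. As to that height, the blind forecast of 22.0 kcal/mol for the barrier in electronic energy above the reactant at its lowest located minimum at ωB97M-V/def2-TZVP//B3LYP-D3(BJ)/def2-SVP in the gas phase came out 0.6 kcal/mol too high, which counts as a hit.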